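I start from the drawing: `Br[C:6]([CH:7]=[CH2:2])=[CH2:9].FC[CH:8]=[O:4]>>FC[C@@H:8]1[CH2:2][CH:7]=[C:6](Br)[CH2:9][O:4]1`. Two bonds have to form, C2-C8 and C9-O4. No bond is drawn as breaking. The drawn double bonds move instead. C2-C7 drops to a single bond. C6-C9 drops to a single bond. C8-O4 drops to a single bond. C7-C6 rises to a double bond.

Now I walk round the product to check this. O4 is joined to C8 and C9. C8 carries the fluoromethyl group and is joined to C2. C2 is joined to C7, and C7 is joined to C6 by a double bond. C6 bears the bromine and is joined to C9. That closes a ring of six atoms.

As drawn, from left to right, this step is a hetero-Diels-Alder reaction of a diene with a heterodienophile. In the calculation the transition state is exo, and its reacting atoms form a ring of six atoms.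

I turn to the saddle point of this step. How high is it? From which starting point do I count? How much does the number depend on the level of theory? Where does the step end?

I fix my convention before I take any number. What follows is electronic energy at ωB97M-V/def2-TZVP on geometries from B3LYP-D3(BJ)/def2-SVP in the gas phase, with each barrier counted from the separated molecules, wherever nothing else is named. I take the plain count now and keep it as my reference. The calculation gives a 25.3 kcal/mol barrier above the separated molecules, in electronic energy at ωB97M-V/def2-TZVP//B3LYP-D3(BJ)/def2-SVP in the gas phase.

That is one number for one saddle point. The same saddle point also carries a 26.9 kcal/mol barrier above the complex of the two partners, in electronic energy at ωB97M-V/def2-TZVP//B3LYP-D3(BJ)/def2-SVP in the gas phase. How far apart do the two zeros lie on the level of the geometries? Counted from the complex of the two partners the barrier in electronic energy at B3LYP-D3(BJ)/def2-SVP in the gas phase is 3.1 kcal/mol higher than counted from the separated molecules. One caution: in a basis of this size each partner borrows the other's basis functions once the two are close, which lowers the complex and the transition state by a few kcal/mol against the separated molecules (basis-set superposition).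

Next I leave the zero alone and hold the geometries fixed. Only the level changes now. On the geometries optimised at B3LYP-D3(BJ)/def2-SVP, the saddle point's and those of the minima on both sides, the barrier in electronic energy above the separated molecules in the gas phase comes to 19.2 kcal/mol at B3LYP-D3(BJ)/def2-SVP, 17.8 kcal/mol at B3LYP-D3(BJ)/6-31G(d), 25.0 kcal/mol at M06-2X/def2-TZVP, 17.6 kcal/mol at PBE0-D3(BJ)/def2-SVP and 25.3 kcal/mol at ωB97M-V/def2-TZVP.

I go through the shifts one by one. The first shift is this: set against B3LYP-D3(BJ)/def2-SVP, B3LYP-D3(BJ)/6-31G(d)//B3LYP-D3(BJ)/def2-SVP lowers the barrier, counted from the separated molecules, by 1.4 kcal/mol; both barriers are in electronic energy in the gas phase. The second goes the other way: set against B3LYP-D3(BJ)/def2-SVP, M06-2X/def2-TZVP//B3LYP-D3(BJ)/def2-SVP raises the barrier, counted from the separated molecules, by 5.8 kcal/mol; both barriers are in electronic energy in the gas phase. The third remains: set against B3LYP-D3(BJ)/def2-SVP, PBE0-D3(BJ)/def2-SVP//B3LYP-D3(BJ)/def2-SVP lowers the barrier, counted from the separated molecules, by 1.6 kcal/mol; both barriers are in electronic energy in the gas phase.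

Last question: where does the step lead? The path ends with a reaction energy of -29.2 kcal/mol between the minima at the two ends of the path, in electronic energy at ωB97M-V/def2-TZVP//B3LYP-D3(BJ)/def2-SVP in the gas phase. I also note a reaction energy of -28.1 kcal/mol between the minima at the two ends of the path, in electronic energy at B3LYP-D3(BJ)/def2-SVP in the gas phase.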